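Which bonds change in the step drawn here, and how does this step stand within its class? The answer starts from the groups at the reacting atoms, as the drawn reaction has them: `CC(C)Oc1ccc[c:4](-[c:2]2[n:8][o:9][c:7](=O)[o:6]2)c1>>CC(C)Oc1ccc[c:4]([N:8]=[C:2]=[O:6])c1.O=[C:7]=[O:9]`. As drawn, from left to right, this step is a loss of carbon dioxide from a dioxazolone to an isocyanate (the Lossen type).

The reactant is a benzene ring with two substituents in a meta relation: an isopropoxy group on one ring carbon and, on C4, the dioxazolone ring, joined through C4-C2. That five-membered ring runs C2, N8, O9, C7, O6 and back to C2. C2 carries the aryl group as its one substituent, C7 carries an exocyclic carbonyl oxygen, and N8, O9 and O6 carry nothing outside the ring.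

Two molecules stand on the product side. One is the aryl isocyanate, in which C4 is bonded to N8 and a chain runs from N8 through C2 to the terminal O6. The other is carbon dioxide, built from C7, O9 and the former carbonyl oxygen.

One bond is new on the product side: C4-N8. Three bonds are gone: C4-C2, N8-O9 and C7-O6. C4 passes from C2 to N8. C2-O6 rises to a double bond, and O9-C7 rises to a double bond. The ring atoms divide between the two products: C2, N8 and O6 end in the isocyanate, C7 and O9 in carbon dioxide.

Only the level of the energy changes: the geometries are those of B3LYP-D3(BJ)/def2-SVP; the comparison is of electronic energies in the gas phase; each reaction energy is taken between the separate, relaxed molecules of the two sides. The reaction energy of this step is -43.9 kcal/mol at B3LYP/def2-SVP, -40.3 kcal/mol at B3LYP-D3(BJ)/def2-SVP: a shift of +3.6 kcal/mol. Among the 256 steps counted for this class, the shift has a median of +3.5 kcal/mol, eight of ten from +3.2 kcal/mol to +4.2 kcal/mol; among those counted, this step lies inside that span. As to a further step of the class, the reaction energy at B3LYP-D3(BJ)/def2-SVP is estimated as the one at B3LYP/def2-SVP plus 3.5 kcal/mol, give or take 0.7 kcal/mol, as far as that span reaches from the median; it is the shift's spread that the margin measures: how near either level comes to the true value is another matter. Applied to this step, the rule turns -43.9 kcal/mol into -40.4 kcal/mol (plus 3.5 kcal/mol), against -40.3 kcal/mol at B3LYP-D3(BJ)/def2-SVP, a gap of 0.1 kcal/mol, inside the margin.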